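Which bonds have to be made and broken here, and between which labelled atoms? Read them off the reaction as drawn: `[CH:6]#[N+:1][CH2-:4].C[C:2](C)=[CH:3]C(F)F>>C[C:2]1(C)[CH:6]=[N:1][CH2:4][C@@H:3]1C(F)F`. As drawn, from left to right, this step is a 1,3-dipolar cycloaddition of a nitrile ylide to an alkene. Take the nitrile ylide. It is a chain of three heavy atoms: C6, a carbon carrying one hydrogen, is triple-bonded to N1, which carries the formal positive charge, and N1 is joined to C4, a methylene end carrying the formal negative charge. Now the alkene. Its double bond joins C2 and C3; C2 carries two methyl groups, and C3 carries one hydrogen and a difluoromethyl group. What do you have to make? Two bonds form: C6-C2 and C4-C3. Does any bond break outright? The drawing shows none: C2-C3 drops to a single bond, and the link between C6 and N1 goes from triple to double. What is new in the product? A five-membered ring of these five atoms, with no formal charge on it, a quaternary carbon at C2, and the difluoromethyl group on the ring carbon C3. Geometries from B3LYP-D3(BJ)/def2-SVP; on them electronic energies in the gas phase, barriers from the separated molecules. -7.6 kcal/mol: by so much this step's barrier moves from B3LYP/def2-SVP, 11.8 kcal/mol, to B3LYP-D3(BJ)/def2-SVP, 4.2 kcal/mol. Of its class 250 steps are computed alike: for them that move has a median of -7.2 kcal/mol, and eight of ten lie between -8.7 kcal/mol and -6.1 kcal/mol: this step lies inside that span. The barrier at B3LYP-D3(BJ)/def2-SVP of a next step computed alike is estimated by its barrier at B3LYP/def2-SVP with the class's median added, give or take 1.5 kcal/mol: of the steps counted, eight of ten or more bear that out. The bare distance between this step's two barriers is 7.6 kcal/mol; the sum comes to 4.6 kcal/mol with the median, 0.4 kcal/mol away: within the allowance. The 250 steps counted do not include this step.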